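`C[C:5](C)(c1ccc([N+](=O)[O-])cc1)[C:2](=[O:9])[N-:8][Cl:3]`

What do people mean by "the barrier" of this step, when several numbers can be quoted for it?

Good question, and the structures come before any number. Look at the anion first. N8 carries the formal negative charge and has two neighbours: the chlorine Cl3 and the carbonyl carbon C2. C2 has O9 as its carbonyl oxygen and is bonded to C5 on its other side. C5 carries two methyl groups and a benzene ring, and that ring has a nitro group at the position opposite.

Drawn in full, the step runs `C[C:5](C)(c1ccc([N+](=O)[O-])cc1)[C:2](=[O:9])[N-:8][Cl:3]>>C[C:5](C)(c1ccc([N+](=O)[O-])cc1)[N:8]=[C:2]=[O:9].[Cl-:3]`. The step drawn here, read from left to right, is a Hofmann rearrangement of an N-haloamide anion to an isocyanate and a halide ion. Reading the two sides against each other, C5-N8 forms, C5-C2 breaks and N8-Cl3 breaks. C2-N8 rises to a double bond. Cl3 ends as the chloride ion.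

What is open, then? How high is the saddle point between these two ends? In which kind of energy is that height given, and from which point is it counted? And where does the step lead?

For all that comes, unless the sentence names something else, read every energy as electronic energy at ωB97M-V/def2-TZVP on geometries from B3LYP-D3(BJ)/ma-def2-SVP (with p functions on hydrogen) in a conductor-like polarizable continuum model of water and every barrier as measured from the reactant at its lowest located minimum; the geometries were optimised in that medium too. The bare number is the place to start: the calculation finds a barrier of 22.5 kcal/mol at ωB97M-V/def2-TZVP//B3LYP-D3(BJ)/ma-def2-SVP (with p functions on hydrogen) in a conductor-like polarizable continuum model of water, in electronic energy, above the reactant at its lowest located minimum.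

Now walk through the kinds of energy one at a time, keeping in mind that the saddle point stays the same structure throughout. Zero-point energy comes next, with a barrier of 20.8 kcal/mol at ωB97M-V/def2-TZVP//B3LYP-D3(BJ)/ma-def2-SVP (with p functions on hydrogen) in a conductor-like polarizable continuum model of water, in electronic energy with zero-point energy, above the reactant at its lowest located minimum. Enthalpy comes after it, with a barrier of 21.1 kcal/mol at ωB97M-V/def2-TZVP//B3LYP-D3(BJ)/ma-def2-SVP (with p functions on hydrogen) in a conductor-like polarizable continuum model of water, in enthalpy, above the reactant at its lowest located minimum.

The free energy of activation is the difference in Gibbs free energy between the transition state and the reactant, the quantity that enters a rate constant through transition state theory. For that quantity the calculation has a barrier of 20.3 kcal/mol at ωB97M-V/def2-TZVP//B3LYP-D3(BJ)/ma-def2-SVP (with p functions on hydrogen) in a conductor-like polarizable continuum model of water, in free energy (harmonic, 1 atm), above the reactant at its lowest located minimum. For the shift itself, at B3LYP-D3(BJ)/ma-def2-SVP (with p functions on hydrogen) in a conductor-like polarizable continuum model of water, free energy (harmonic, 1 atm) in place of electronic energy lowers the barrier, counted from the reactant at its lowest located minimum, by 2.2 kcal/mol. The treatment of the low modes is the next thing to vary, and it brings a barrier of 20.4 kcal/mol at ωB97M-V/def2-TZVP//B3LYP-D3(BJ)/ma-def2-SVP (with p functions on hydrogen) in a conductor-like polarizable continuum model of water, in free energy (low modes after Grimme, 1 atm), above the reactant at its lowest located minimum. The standard state is the last thing to vary, and it brings a barrier of 20.3 kcal/mol at ωB97M-V/def2-TZVP//B3LYP-D3(BJ)/ma-def2-SVP (with p functions on hydrogen) in a conductor-like polarizable continuum model of water, in free energy (harmonic, 1 M), above the reactant at its lowest located minimum. Both changes in one go bring a barrier of 20.4 kcal/mol at ωB97M-V/def2-TZVP//B3LYP-D3(BJ)/ma-def2-SVP (with p functions on hydrogen) in a conductor-like polarizable continuum model of water, in free energy (low modes after Grimme, 1 M), above the reactant at its lowest located minimum.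

From where is the barrier counted? This step has one reactant, and the path has a minimum of its own at the reactant end. That starting point carries a barrier of 22.5 kcal/mol at ωB97M-V/def2-TZVP//B3LYP-D3(BJ)/ma-def2-SVP (with p functions on hydrogen) in a conductor-like polarizable continuum model of water, in electronic energy, above the minimum at the reactant end of the path.

Last, where does the step lead? The path closes with a reaction energy of -47.8 kcal/mol at B3LYP-D3(BJ)/ma-def2-SVP (with p functions on hydrogen) in a conductor-like polarizable continuum model of water, in electronic energy, between the minima at the two ends of the path. The step has a reaction energy of -40.1 kcal/mol at ωB97M-V/def2-TZVP//B3LYP-D3(BJ)/ma-def2-SVP (with p functions on hydrogen) in a conductor-like polarizable continuum model of water, in electronic energy, between the minima at the two ends of the path.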